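`C=[C:8]=[C:9](C)/[CH:3]=[CH:7]\N`

An amino group sits on C7, a methyl group on C9 and a terminal methylene group on C8 in the step `C=[C:8]=[C:9](C)/[CH:3]=[CH:7]\N>>C=[C:8]1[C:9]2(C)[CH:3]1[CH:7]2N`. Sorted by what happens to the bonds, this step stands with steps that start from one molecule, from a public data set, recomputed alike, in which likewise two carbon-carbon bonds form and two carbon-carbon double bonds become single bonds. The class takes in which changing bonds share an atom and leaves out all else in a structure; in size the members go up to 9 non-hydrogen atoms.

How are these carbons linked in the reactant? It is an open chain. C8 is the central carbon of an allene, with one double bond to the methylene group and another to C9. C9 is joined to C3 by a single bond, and C3 to C7 by a double bond. C3 and C7 each bear one hydrogen.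

Which bonds change? Two bonds form: C9-C7 and C3-C8. C9-C8 drops to a single bond. C3-C7 drops to a single bond as well.

What is new in the product `C=[C:8]1[CH:3]2[CH:7](N)[C:9]12C`? It holds two three-membered rings, one of C8, C9 and C3, the other of C9, C3 and C7, and the two rings share C9-C3. C9 now bears four carbons, its methyl carbon among them. C3 bears three ring carbons and its hydrogen. C7 is a ring carbon with the amino group and one hydrogen, and C8 is a ring carbon with the methylene group outside the rings.

The geometries come from B3LYP-D3(BJ)/def2-SVP; the barriers, electronic energies in the gas phase, count from the minimum at the reactant end of the path. Between M06-2X/def2-TZVP and ωB97M-V/def2-TZVP this step's barrier moves by +0.7 kcal/mol: from 72.3 kcal/mol to 73.0 kcal/mol. The 53 steps of its class computed alike show -0.8 kcal/mol in the median for that change, eight of ten between -2.1 kcal/mol and +1.3 kcal/mol: this step lies inside that span. The class's median move, -0.8 kcal/mol, is smaller than the allowance, so it is the allowance that counts; for a next step of this class computed alike, add the class's median to its barrier at M06-2X/def2-TZVP and allow 2.1 kcal/mol either way for the barrier at ωB97M-V/def2-TZVP: the sum lay that near in eight of ten or more of the steps counted. With nothing added this step's barriers at M06-2X/def2-TZVP and at ωB97M-V/def2-TZVP lie 0.7 kcal/mol apart; adding the median gives 71.5 kcal/mol and leaves 1.5 kcal/mol: within the allowance; for this one step adding the median widens the miss. This step is one of the 53 steps counted.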